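Look at what sits on the reacting atoms, and look at it as drawn. In `[NH:7]=[NH+:8][NH-:6]` you have a chain of three nitrogens, N7, N8 and N6, each carrying one hydrogen. N8 in the middle bears the positive charge, N6 at one end bears the negative charge, and N7 at the other end is double-bonded to N8. In `[CH2:5]=[CH2:4]` you have two methylene ends, C4 and C5, joined by a double bond, with two hydrogens on each and nothing else. Which bonds must change? N7-C5 forms and N6-C4 forms, while N7-N8 drops to a single bond and C5-C4 drops to a single bond. That leads you to `[NH:7]1[NH:8][NH:6][CH2:4][CH2:5]1`, a five-membered ring of three nitrogens and two carbons. At the saddle point, the reacting atoms form a ring of five atoms.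

Where was that saddle point found? It and the minima on both sides were optimised at B3LYP-D3(BJ)/def2-SVP in the gas phase, and every other level you meet today is a single point on those geometries. Two questions are open. How high is the barrier for these two molecules? And how far does that number differ from level to level?

You need one convention for what comes next: unless something else is named, an energy here is an electronic energy at B3LYP-D3(BJ)/def2-SVP in the gas phase, and a barrier is counted from the separated molecules. Now take the other levels in turn, one functional after another, and begin with the shifts. In electronic energy in the gas phase, the change from B3LYP-D3(BJ)/def2-SVP to B3LYP/6-31G(d)//B3LYP-D3(BJ)/def2-SVP raises the barrier, counted from the separated molecules, by 3.9 kcal/mol. What does the dispersion term do? At B3LYP-D3(BJ)/def2-SVP, in electronic energy, the D3(BJ) dispersion term lowers the barrier, counted from the separated molecules, by 4.7 kcal/mol. Now the next name on your list. In electronic energy in the gas phase, the change from B3LYP-D3(BJ)/def2-SVP to PBE0-D3(BJ)/def2-TZVP//B3LYP-D3(BJ)/def2-SVP moves the barrier, counted from the separated molecules, by 0.7 kcal/mol, which counts as about the same. And the remaining two names? In electronic energy in the gas phase, the change from B3LYP-D3(BJ)/def2-SVP to ωB97M-V/def2-TZVP//B3LYP-D3(BJ)/def2-SVP raises the barrier, counted from the separated molecules, by 3.9 kcal/mol. In electronic energy in the gas phase, the change from B3LYP-D3(BJ)/def2-SVP to ωB97X-D/def2-SVP//B3LYP-D3(BJ)/def2-SVP raises the barrier, counted from the separated molecules, by 2.6 kcal/mol.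

With the shifts in hand, what are the barriers themselves? In the calculation, the barrier in electronic energy above the separated molecules in the gas phase, always with the saddle point and the minima on both sides as optimised at B3LYP-D3(BJ)/def2-SVP, comes to 11.6 kcal/mol at B3LYP-D3(BJ)/def2-SVP, 15.5 kcal/mol at B3LYP/6-31G(d), 16.4 kcal/mol at B3LYP/def2-SVP, 12.3 kcal/mol at PBE0-D3(BJ)/def2-TZVP, 15.5 kcal/mol at ωB97M-V/def2-TZVP and 14.2 kcal/mol at ωB97X-D/def2-SVP.

Now turn to the two ends of the step, with the ring set against the two separate molecules. The calculation assigns the step a -34.9 kcal/mol reaction energy in electronic energy between the separate, relaxed molecules of the two sides at B3LYP-D3(BJ)/def2-SVP in the gas phase. For the next two levels you read a -32.2 kcal/mol reaction energy in electronic energy between the separate, relaxed molecules of the two sides at B3LYP/6-31G(d)//B3LYP-D3(BJ)/def2-SVP in the gas phase and a -31.0 kcal/mol reaction energy in electronic energy between the separate, relaxed molecules of the two sides at B3LYP/def2-SVP//B3LYP-D3(BJ)/def2-SVP in the gas phase. Then come a -39.6 kcal/mol reaction energy in electronic energy between the separate, relaxed molecules of the two sides at PBE0-D3(BJ)/def2-TZVP//B3LYP-D3(BJ)/def2-SVP in the gas phase and a -39.2 kcal/mol reaction energy in electronic energy between the separate, relaxed molecules of the two sides at ωB97M-V/def2-TZVP//B3LYP-D3(BJ)/def2-SVP in the gas phase. Finally, the step carries a -42.4 kcal/mol reaction energy in electronic energy between the separate, relaxed molecules of the two sides at ωB97X-D/def2-SVP//B3LYP-D3(BJ)/def2-SVP in the gas phase.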